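`Br/[CH:2]=[CH:8]/[CH:6]=[CH2:9].COc1ccccc1[CH:1]=[O:5]`

Question: what does exchanging the group on C1 do to the barrier and to the transition state when a bromodiene adds across an aldehyde carbonyl?

The one change is that group: the 2-methoxyphenyl member carries a 2-methoxyphenyl group on C1, and the difluoromethyl member carries a difluoromethyl group there. The diene is `Br/[CH:2]=[CH:8]/[CH:6]=[CH2:9]` in both. The 2-methoxyphenyl member runs as `Br/[CH:2]=[CH:8]/[CH:6]=[CH2:9].COc1ccccc1[CH:1]=[O:5]>>COc1ccccc1[C@@H:1]1[C@H:2](Br)[CH:8]=[CH:6][CH2:9][O:5]1`, and the difluoromethyl member takes `FC(F)[CH:1]=[O:5]` as its partner. C2-C1 forms and C9-O5 forms in the same step, C1-O5, C2-C8 and C6-C9 drop to single bonds, and C8-C6 rises to a double bond. The drawn product ring holds six atoms: C1, C2, C8, C6, C9 and O5. The varied group sits directly on C1, an atom that receives a new bond.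

How high is the barrier in each member? How long is each new bond at the transition state? What charge sits on the reacting atoms?

Unless something else is named, barriers are counted from the separated molecules and given in electronic energy, in the gas phase, at ωB97M-V/def2-TZVP//B3LYP-D3(BJ)/def2-SVP. For this exchange of groups, going from the 2-methoxyphenyl member to the difluoromethyl member lowers the barrier in electronic energy above the separated molecules at ωB97M-V/def2-TZVP//B3LYP-D3(BJ)/def2-SVP in the gas phase by 3.1 kcal/mol, from 25.7 kcal/mol to 22.6 kcal/mol.

Now the transition states. Bond orders are Wiberg bond orders in the IAO basis and charges are IAO charges, at B3LYP-D3(BJ)/def2-SVP. The varied group stands on C1, and the bond to look at next is the one that C1 receives. C2-C1 at the transition state of the 2-methoxyphenyl member, 2.18 Å, is longer than that bond at the transition state of the difluoromethyl member, 2.06 Å. The other new bond, C9-O5, closes on the carbonyl oxygen. C9-O5 at the transition state of the 2-methoxyphenyl member, 1.85 Å, is shorter than that bond at the transition state of the difluoromethyl member, 2.04 Å. Along the path, the transition state is central in both members.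

What of the carbonyl atoms themselves? On C1 the calculation has 0.15 e on C1 at the transition state of the 2-methoxyphenyl member, beside 0.13 e on C1 at the transition state of the difluoromethyl member. At the oxygen, the charge on O5 at the transition state of the difluoromethyl member, -0.44 e, is more negative than that at the transition state of the 2-methoxyphenyl member, -0.41 e. At the two diene termini, the two members are about the same in the charge on C2 and the charge on C9, all at the transition state.

The step ends in the ring products `COc1ccccc1[C@H]1OCC=C[C@H]1Br` and `FC(F)[C@H]1OCC=C[C@H]1Br`, and for these ends the reaction energy in electronic energy between the separate, relaxed molecules of the two sides at ωB97M-V/def2-TZVP//B3LYP-D3(BJ)/def2-SVP in the gas phase for the difluoromethyl member, -34.2 kcal/mol, is lower than that for the 2-methoxyphenyl member, -26.6 kcal/mol.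

Does the C2-C1 distance at the transition state go along with the barrier in this pair?

In this pair the lower barrier in electronic energy above the separated molecules at ωB97M-V/def2-TZVP//B3LYP-D3(BJ)/def2-SVP in the gas phase goes with the shorter C2-C1 distance at the transition state.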